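The starting structure `O=[C:4]1[N:6]=[CH:5][C:10](=[O:8])N[CH2:9]1` is a six-membered ring. The methylene carbon C9 sits between the carbonyl carbon C4 and the ring nitrogen that bears a hydrogen. C4 is bonded on its other side to the imine nitrogen N6, and N6 is doubly bonded to C5, which carries one hydrogen. C5 is joined to the amide carbon C10, whose carbonyl oxygen is O8. Every reacting atom is thus part of a carbonyl group or an imine, or stands next to one.

Two paths leave this ring, and C9-C4 breaks in each of them. On path 2, written `O=[C:4]1[N:6]=[CH:5][C:10](=[O:8])N[CH2:9]1>>O=[C:4]=[N:6][CH:5]1[O:8][C:10]12N[CH2:9]2`, C9-C10 forms and C5-O8 forms. The product `O=[C:4]=[N:6][CH:5]1[O:8][C:10]12[CH2:9]N2` holds two three-membered rings that share C10, one with oxygen and one with nitrogen, and C5 carries an isocyanate group built from N6 and C4. On path 1, written `O=[C:10]1[CH:5]=[N:6][C:4](=O)[CH2:9][NH:3]1>>[O-]/[C:10](=[CH:5]/[N+:6]#[C:4][O-])[NH+:3]=[CH2:9]`, there is no new bond. The ring opens to the chain `[CH2:9]=[NH+:3]/[C:10]([O-])=[CH:5]\[N+:6]#[C:4][O-]`, drawn with four formal charges: positive on N3 and N6, negative on the two oxygen atoms.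

The forecaster reasoned that the open chain of path 1 would carry separated charges with nothing around it to steady them. It reasoned that the transition state toward this chain would inherit that cost. For path 2 the forecaster expected a price for closing two small rings on one carbon, and it expected a further price for moving three bonds in one step. The forecaster argued that a neutral product and a strongly bonded isocyanate unit would outweigh this. The forecaster judged that path 2 would have the lower barrier, and it expected a wide margin.

The convention for the energies comes before the verdicts: unless something else is named, an energy here is an electronic energy at ωB97M-V/def2-TZVP on geometries from B3LYP-D3(BJ)/def2-SVP in the gas phase, and a barrier is counted from the minimum at the reactant end of the path. The blind forecast that path 2 would have the lower barrier does not hold: the barrier in electronic energy above the minimum at the reactant end of the path at ωB97M-V/def2-TZVP//B3LYP-D3(BJ)/def2-SVP in the gas phase on path 1, 60.6 kcal/mol, is lower than that on path 2, 88.0 kcal/mol. As to the size of the separation, the blind forecast of 15.0 kcal/mol for the gap by which path 2 would lie below the other, both barriers taken in electronic energy above the minimum at the reactant end of the path at ωB97M-V/def2-TZVP//B3LYP-D3(BJ)/def2-SVP in the gas phase, came out 42.4 kcal/mol too large.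

Each path is now followed to its saddle point, where the reacting atoms form a ring of six atoms on either path. For what comes next, bond orders are Wiberg bond orders in the IAO basis and charges are IAO charges, at B3LYP-D3(BJ)/def2-SVP. On path 2, the transition state of path 2 is central, and on average the three forming and breaking bonds stand at 60% of their change in bond order at the transition state of path 2. The three bonds are spread around that average, with a synchronicity of 0.83 at the transition state of path 2. Of the two new bonds, at the transition state of path 2, C5-O8 is less advanced than C9-C10. Set against the breaking bond, at the transition state of path 2, C9-C4 is further along than C5-O8. The two ends of the breaking bond carry -0.30 e on C9 at the transition state of path 2 and 0.53 e on C4. On path 1, the transition state of path 1 is late. The same two atoms there bear -0.20 e on C9 at the transition state of path 1 and 0.43 e on C4.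

The products are the next question, and here the reaction energy in electronic energy between the minima at the two ends of the path at ωB97M-V/def2-TZVP//B3LYP-D3(BJ)/def2-SVP in the gas phase on path 2, 52.0 kcal/mol, is higher than that on path 1, 47.3 kcal/mol.

At the level of the geometries themselves, path 2 has a barrier of 87.7 kcal/mol in electronic energy above the minimum at the reactant end of the path at B3LYP-D3(BJ)/def2-SVP in the gas phase on path 2. Path 1 shows a barrier of 49.2 kcal/mol in electronic energy above the minimum at the reactant end of the path at B3LYP-D3(BJ)/def2-SVP in the gas phase on path 1.

The barrier in electronic energy above the minimum at the reactant end of the path at ωB97M-V/def2-TZVP//B3LYP-D3(BJ)/def2-SVP in the gas phase of path 2 lies 27.4 kcal/mol above that of path 1. In the calculation, path 1 is favoured over path 2, of the paths computed.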